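The forecaster thought first of the six-membered ring on the left of the drawing. Here is the reaction as drawn: `CCOC(=O)[C@H]1C(=O)C=C(N[c:2]2cc(Cl)c(Cl)[cH:1][cH:8]2)C[C@H]1C.[CH3:6]>>CCOC(=O)[C@H]1C(=O)C=C(N[C:2]2C=C(Cl)C(Cl)=[CH:1][C@@H:8]2[CH3:6])C[C@H]1C`.

In kind, the step is an attack of a small carbon radical at a ring carbon of a six-membered aromatic ring.

Where should the new bond go, and what should it cost? The forecaster pictured C8 as an unsubstituted carbon next to the nitrogen-bearing C2. It reasoned that the unpaired electron would spread over C2, C1 and the chlorine-bearing carbon para to C8. The forecaster argued that the ring would lose part of its aromatic character and that the new carbon-carbon bond should pay for this. The addition should therefore be clearly exothermic, with an early transition state.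

How high should the barrier be? The forecaster expected polar effects to be small for so small a radical. It thought the lone pair on nitrogen would help the radical density at C2. That help should be weaker than in a simple aniline because the enone ties up the lone pair. The two chlorines should add slight stabilisation. The forecaster reasoned from plain benzene and expected the extended ring to lie a little below it, partly through attraction between the radical and the large substrate.

How long should the forming bond be? The forecaster expected C8-C6 at an early transition state to stand well beyond a normal single bond.

What did the calculation find? Both geometries and energies were obtained with the neural network potential OrbMol v2. The measure is gas-phase electronic energy, from the separate molecules.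

Does the step give out energy overall? The whole step carries a reaction energy that comes to -19.2 kcal/mol between the separated, relaxed molecules of both sides.

And what is the barrier? The calculation arrives at a barrier that comes to 7.3 kcal/mol. The blind forecast of 6.5 kcal/mol for the barrier ended up 0.8 kcal/mol too low. A single starting conformer stands behind the barrier.

What happens in the ring? Two ring bonds meet at C8, and the computed structures show C2-C8 at 1.39 Å at the reactant end of the path, with C8-C1 of length 1.38 Å at the path's reactant end. Next comes a C2-C8 distance of 1.42 Å in the transition structure, with C8-C1 of length 1.41 Å in the transition state. Then comes a C2-C8 distance of 1.51 Å at the path's product end, with C8-C1 at 1.50 Å at the path's product end.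

That leaves the new bond. The optimised structures show C8-C6 measuring 1.54 Å at the end of the path and a C8-C6 distance of 2.21 Å at the saddle. The guess of 2.27 Å for C8-C6 came out 0.06 Å too long. The potential approximates ωB97M-V in def2-TZVPD. The energy of the separated reactants was raised by four tenths of a kcal/mol, to agree with DFT on steps of this kind.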